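Student: In `CO[c:6]1o[cH:8][cH:3][cH:9]1.COC(=O)[CH:2]=[O:4]>>COC(=O)[C@@H:2]1[C@@:6]2(OC)O[C@H:8]([CH:3]=[CH:9]2)[O:4]1`, is it the aldehyde carbon of the glyoxylate whose charge turns more negative than any other reacting atom's on the way to the transition state?

Tutor: Read the drawing. A furan with a methoxy group next to the ring oxygen meets an aldehyde that bears a methyl ester group. The bonds C6-C2 and C8-O4 form, and an oxygen-bridged bicycle results. The reacting atoms make a ring of six at the endo transition state. For the furan and the aldehyde, at the reactant end of the path the two partners lie side by side in one complex.

The IAO charges on the labelled atoms, at B3LYP-D3(BJ)/def2-SVP, in e, each at the reactant end of the path, at the transition state and at the product end: C6 0.35, 0.35, 0.38; C9 -0.26, -0.15, -0.16; C3 -0.18, -0.16, -0.16; C8 0.00, 0.18, 0.26; C2 0.21, 0.04, 0.01; O4 -0.33, -0.44, -0.40.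

C2 is the aldehyde carbon: it sits between the ester group and the carbonyl oxygen O4, and in the calculation on the way to the transition state C2 has become more negative by 0.17 e: the largest such shift among the labelled atoms. C8 is the unsubstituted furan carbon beside the ring oxygen, the one that bonds to O4, and there on the way to the transition state C8 has become more positive by 0.18 e: the largest such shift among the labelled atoms. Of the whole shift in charge on the labelled atoms the larger part lies before the transition state.

Again reactant end, transition state, product end of the path: the Wiberg orders (IAO basis, at B3LYP-D3(BJ)/def2-SVP) of the bonds that change: C6-C2 0.02, 0.50, 0.87; C8-O4 0.01, 0.43, 0.89; C9-C3 1.25, 1.63, 1.90; C6-C9 1.52, 1.16, 0.98; C3-C8 1.65, 1.21, 0.98; C2-O4 1.93, 1.33, 0.98.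

C6-C2 is the new carbon-carbon bond, joining the methoxy-bearing furan carbon to the aldehyde carbon, and C6-C2 makes up 57% of the stretching of the two forming bonds in the transition state's imaginary mode (515i cm-1): the largest share. Added up over the changing bonds that end at one atom, the Wiberg orders at the reactant end of the path, at the transition state and at the product end come to: C2 (C6-C2 and C2-O4): 1.95, 1.83, 1.85, at the transition state neither lowest nor highest by as much as 0.10; C8 (C8-O4 and C3-C8): 1.66, 1.64, 1.87, at the transition state neither lowest nor highest by as much as 0.10.

For the furan and the aldehyde to close both bonds of the bicycle, the computed path has a barrier of 16.4 kcal/mol in electronic energy above the separated molecules at ωB97M-V/def2-TZVP//B3LYP-D3(BJ)/def2-SVP in the gas phase.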